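Two bonds have to be made in `O=[N+]([O-])c1cccc(-[c:7]2[n:2][n:8][cH:9][n:3][n:1]2)c1.C[C:4]#[CH:6]>>C[C:4]1=[CH:6][C@@H:9]2[N:8]=[N:2][C@@:7]1(c1cccc([N+](=O)[O-])c1)[N:1]=[N:3]2`, C7-C4 and C9-C6, and none has to be broken outright. Take nothing on trust and read the atoms. C7 carries the nitrophenyl group and belongs to a six-membered ring with C9, which carries a hydrogen, and with the four nitrogens N1, N2, N3 and N8. C4 carries the methyl group and C6 a hydrogen. In the ring, C7-N1, C7-N2, N3-C9 and N8-C9 each drop to a single bond, while N1-N3 and N2-N8 each rise to a double bond. C4-C6 is a triple bond on the left of the arrow and a double bond on the right. On the right, C7 is bonded to C4, N1, N2 and a ring carbon of the nitrophenyl group, and C9 to C6, N3, N8 and its hydrogen. Three two-atom bridges, N1-N3, N2-N8 and C4-C6, now join C7 and C9.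

The step drawn here, read from left to right, is a Diels-Alder reaction of an azine with an alkyne. By bond order is meant the Wiberg bond order in the IAO basis. What follows is electronic energy at B3LYP-D3(BJ)/def2-SVP in the gas phase, with each barrier counted from the complex of the two partners, wherever nothing else is named.

How far apart do C7 and C4 stand, and C9 and C6, at a point near the start of the stretch in which the bonds change? 3% into the stretch of the path in which the bonds change, the electronic energy at B3LYP-D3(BJ)/def2-SVP in the gas phase stands at 9.9 kcal/mol above the complex of the two partners; C7-C4 is 2.78 Å long (bond order 0.04), C9-C6 is 2.49 Å long (0.08).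

Where, then, does the transition state lie? 39% of the stretch of the path in which the bonds change lies before the transition state. And how high is it? The calculation arrives at a 20.1 kcal/mol barrier at B3LYP-D3(BJ)/def2-SVP in the gas phase, in electronic energy, above the complex of the two partners. Beside it stands a 23.0 kcal/mol barrier at ωB97M-V/def2-TZVP//B3LYP-D3(BJ)/def2-SVP in the gas phase, in electronic energy, above the complex of the two partners.

Which of the two new bonds has come further at that saddle point? At the transition state, C7-C4 is less advanced than C9-C6. How far have the bond changes come there on the whole? Judged by how far the bond changes have come at the transition state, 31% on average (under 40% early, over 60% late), the transition state is early; the per cent of the stretch says where it lies on the way, which is another measure.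

A sceptic also asks about the sequence: do C7-C4 and C9-C6 change together or one after the other? Along the path C9-C6 changes before C7-C4. At what point is each of the two bonds half changed? C9-C6 is half changed at 44% of the stretch of the path in which the bonds change, and C7-C4 is half changed at 63% of that stretch. The path runs in one stage.

Now look again at the atoms C7 and C4, and at C9 and C6. 100% into the stretch of the path in which the bonds change, the electronic energy at B3LYP-D3(BJ)/def2-SVP in the gas phase stands at 24.5 kcal/mol below the complex of the two partners; C7-C4 is 1.61 Å long (bond order 0.93), C9-C6 is 1.51 Å long (1.00). Beware: the point at 100% of that stretch is not the path's end: its energy stands 4.2 kcal/mol above the minimum at the product end of the path. For the whole step the calculation has a reaction energy of -28.7 kcal/mol at B3LYP-D3(BJ)/def2-SVP in the gas phase, in electronic energy, between the minima at the two ends of the path.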